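Which bonds have to be made and broken in `C1[CH:4]=[CH:6][CH:2]=[CH:3]1.O=C/[CH:5]=[CH:8]/c1ccco1>>O=C[C@@H:5]1[C@H:4]2C[C@H:3]([CH:2]=[CH:6]2)[C@H:8]1c1ccco1`, and what does the calculation give for the barrier of this step?

As drawn, from left to right, this step is a Diels-Alder reaction.

Two bonds have to be made, C4-C5 and C3-C8, and no bond breaks outright; the other changes are changes of bond order. C4-C6 drops to a single bond, C2-C3 drops to a single bond, C5-C8 drops to a single bond, and C6-C2 rises to a double bond.

The diene is `[CH:6]1=[CH:4]C[CH:3]=[CH:2]1`, cyclopentadiene: a five-membered carbon ring with double bonds C4-C6 and C2-C3, joined through the single bond C6-C2. A methylene carbon closes the ring between C3 and C4, the two ends of the diene. The dienophile is `O=C/[CH:5]=[CH:8]/c1ccco1`, an open chain whose double bond C5-C8 is drawn trans. C5 bears the aldehyde group, and C8 bears a furan ring, attached through the ring carbon next to the ring oxygen. The aldehyde group and the furan ring are drawn unchanged on both sides of the reaction.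

The transition state is endo, with the aldehyde carbonyl group s-cis to the double bond C5-C8, and at this saddle point the reacting atoms C4, C5, C8, C3, C2 and C6 form a ring of six atoms.

In the product `O=C[C@H:5]1[C@H:8](c2ccco2)[C@H:3]2[CH:2]=[CH:6][C@@H:4]1C2`, a new ring runs through C4, C5, C8, C3, C2 and C6, and the methylene carbon bridges it between C3 and C4. C6-C2 is the one double bond of this ring. C5 now bears the aldehyde group, C8 bears the furan ring, and C3 and C4 are the bridgehead atoms.

Both barriers are electronic energies in the gas phase, counted from the separated molecules, on geometries from B3LYP-D3(BJ)/def2-SVP. At M06-2X/def2-TZVP this step's barrier is 15.0 kcal/mol, at ωB97M-V/def2-TZVP 14.6 kcal/mol: a move by -0.4 kcal/mol. Over 3,831 steps of the class, computed alike, that change has a median of +0.7 kcal/mol; its middle eight tenths run from -0.2 kcal/mol to +1.2 kcal/mol: this step lies under the lower end of that span. Add the class's median to a barrier at M06-2X/def2-TZVP: in eight of ten or more of these steps the sum lay within 0.9 kcal/mol of the barrier at ωB97M-V/def2-TZVP; on a next step of the class allow for as much. On this step itself 15.0 kcal/mol with the median added gives 15.7 kcal/mol, 1.1 kcal/mol from the 14.6 kcal/mol at ωB97M-V/def2-TZVP: outside that allowance.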